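Start with the groups on the reacting atoms in `C=[C:9]([C:4]#N)[CH2:7][CH:3]=O>>C=[C:9]=[CH2:7].N#[C:4][CH:3]=O`. C9 is an alkene carbon: it carries a methylene end through its double bond, the cyano group through C4, and the chain carbon C7. C7 is a methylene carbon with two hydrogens, and it stands between C9 and C3. C3 is the aldehyde carbon, bearing its oxygen and its one hydrogen. C4 is the cyano carbon, triple-bonded to nitrogen. The cyano group therefore sits on one end of the C7-C9 bond and the formyl group on the other. By its class are meant the steps of two public data sets, computed anew, that share its pattern of bonds formed, broken and changed in order between the same elements.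

One molecule stands on the left of the arrow and two on the right, and the drawing shows no other reagent. The step breaks two bonds, C7-C3 and C9-C4, and forms one, C3-C4. The cyano group thus passes from C9 to C3, and the chain gives up its formyl carbon. C7-C9, a single bond in the reactant, rises to a double bond. The bonds to hydrogen stay as drawn, and so do the carbon-oxygen double bond on C3, the triple bond of the cyano group and the methylene end on C9. New on the right are allene, `C=[C:9]=[CH2:7]`, whose central carbon C9 now bears two double bonds, and formyl cyanide, `N#[C:4][CH:3]=O`, in which C3 bears oxygen, hydrogen and the cyano group. At the saddle point the reacting atoms C3, C4, C7 and C9 form a ring of four atoms.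

Both barriers are electronic energies in the gas phase, counted from the minimum at the reactant end of the path, on geometries from B3LYP-D3(BJ)/def2-SVP. At B3LYP/def2-SVP this step's barrier is 93.6 kcal/mol, at B3LYP-D3(BJ)/def2-SVP 93.3 kcal/mol: a move by -0.3 kcal/mol. Over 413 steps of the class, computed alike, that change has a median of -0.5 kcal/mol; its middle eight tenths run from -1.3 kcal/mol to +0.1 kcal/mol: this step lies inside that span. Between B3LYP/def2-SVP and B3LYP-D3(BJ)/def2-SVP the class's median move is small, -0.5 kcal/mol: on a next step of this class computed alike it is the allowance that counts: 0.8 kcal/mol around the barrier at B3LYP/def2-SVP with the median added, as in eight of ten or more of these steps. For this step the sum is 93.1 kcal/mol and the barrier at B3LYP-D3(BJ)/def2-SVP 93.3 kcal/mol: 0.2 kcal/mol apart, within the allowance; taken as it is, the barrier at B3LYP/def2-SVP misses that at B3LYP-D3(BJ)/def2-SVP by 0.3 kcal/mol; this step is itself among the 413 steps counted.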